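`FC(F)(F)c1ccc([N:6]=[N+:2]=[N-:5])cc1.CO[C:1]#[C:9]C`

Two new bonds to make here, N6-C9 and N5-C1. Nothing is broken outright, but two bonds lose bond order: N2-N5 in the azide chain and C9-C1, the triple bond of the alkyne. Whole step as drawn: `FC(F)(F)c1ccc([N:6]=[N+:2]=[N-:5])cc1.CO[C:1]#[C:9]C>>CO[c:1]1[n:5][n:2][n:6](-c2ccc(C(F)(F)F)cc2)[c:9]1C`. One partner is `[N-:5]=[N+:2]=[N:6]c1ccc(C(F)(F)F)cc1`, with the chain N6, N2, N5 on a benzene ring and a trifluoromethyl group para to N6. The other is `C[C:9]#[C:1]OC`, with a methoxy group on C1 and a methyl group on C9. The product `CO[c:1]1[n:5][n:2][n:6](-c2ccc(C(F)(F)F)cc2)[c:9]1C` has a five-membered ring of C1, N5, N2, N6 and C9. The methoxy carbon C1 ends up bonded to N5, and the methyl carbon C9 ends up bonded to N6, which keeps its benzene ring.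

The step drawn here, read from left to right, is a 1,3-dipolar cycloaddition of an azide to an alkyne.

Open questions for later me: how high is the saddle point above the complex, what does the step come to from end to end, and how far do those two numbers shift from level to level? The saddle point and the minima on both sides were optimised at B3LYP-D3(BJ)/def2-SVP, and each other level below is a single point on those geometries. The level is B3LYP-D3(BJ)/def2-SVP in the gas phase and the energies are given in electronic energy, unless something else is named; a barrier is counted from the complex of the two partners.

Starting with the geometry's own level, the calculation gives a barrier of 22.7 kcal/mol in electronic energy above the complex of the two partners at B3LYP-D3(BJ)/def2-SVP in the gas phase. For the step from end to end it has a reaction energy in electronic energy between the minima at the two ends of the path at B3LYP-D3(BJ)/def2-SVP in the gas phase that comes to -71.2 kcal/mol.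

Now the other levels, in pairs: two of them share one basis set, and the other two share a second one.

Taking the opening member of the first pair, the saddle point comes with a barrier of 20.9 kcal/mol in electronic energy above the complex of the two partners at B3LYP/6-31G(d)//B3LYP-D3(BJ)/def2-SVP in the gas phase. The end-to-end figure here is a reaction energy in electronic energy between the minima at the two ends of the path at B3LYP/6-31G(d)//B3LYP-D3(BJ)/def2-SVP in the gas phase that comes to -72.8 kcal/mol. In electronic energy in the gas phase, the change from B3LYP-D3(BJ)/def2-SVP to B3LYP/6-31G(d)//B3LYP-D3(BJ)/def2-SVP lowers the barrier, counted from the complex of the two partners, by 1.8 kcal/mol.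

What about its partner on that basis set? The saddle point now carries a barrier of 27.3 kcal/mol in electronic energy above the complex of the two partners at M06-2X/6-31G(d)//B3LYP-D3(BJ)/def2-SVP in the gas phase. For the two ends of the step I note a reaction energy in electronic energy between the minima at the two ends of the path at M06-2X/6-31G(d)//B3LYP-D3(BJ)/def2-SVP in the gas phase that comes to -76.9 kcal/mol. In electronic energy in the gas phase, the change from B3LYP-D3(BJ)/def2-SVP to M06-2X/6-31G(d)//B3LYP-D3(BJ)/def2-SVP raises the barrier, counted from the complex of the two partners, by 4.6 kcal/mol.

On to the second pair, beginning with the level that keeps the geometry's own name ahead of its new basis set. Here the entry for the saddle point is a barrier of 24.7 kcal/mol in electronic energy above the complex of the two partners at B3LYP-D3(BJ)/def2-TZVP//B3LYP-D3(BJ)/def2-SVP in the gas phase. Beside it goes a reaction energy in electronic energy between the minima at the two ends of the path at B3LYP-D3(BJ)/def2-TZVP//B3LYP-D3(BJ)/def2-SVP in the gas phase that comes to -65.2 kcal/mol. In electronic energy in the gas phase, the change from B3LYP-D3(BJ)/def2-SVP to B3LYP-D3(BJ)/def2-TZVP//B3LYP-D3(BJ)/def2-SVP raises the barrier, counted from the complex of the two partners, by 2.0 kcal/mol.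

Last entry in these notes: the saddle point is assigned a barrier of 28.0 kcal/mol in electronic energy above the complex of the two partners at ωB97M-V/def2-TZVP//B3LYP-D3(BJ)/def2-SVP in the gas phase. The matching end-to-end entry is a reaction energy in electronic energy between the minima at the two ends of the path at ωB97M-V/def2-TZVP//B3LYP-D3(BJ)/def2-SVP in the gas phase that comes to -74.0 kcal/mol. In electronic energy in the gas phase, the change from B3LYP-D3(BJ)/def2-SVP to ωB97M-V/def2-TZVP//B3LYP-D3(BJ)/def2-SVP raises the barrier, counted from the complex of the two partners, by 5.3 kcal/mol.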